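`N[C:7](=[CH2:2])[C:8](N)=[C:5](N)N`

One new bond has to be made, C5-C2 forms, and nothing is broken outright. Along the chain, C8-C5 drops to a single bond, C8-C7 rises to a double bond, and C7-C2 drops to a single bond. That is what the drawing of `N[C:7](=[CH2:2])[C:8](N)=[C:5](N)N>>N[C:7]1=[C:8](N)[C:5](N)(N)[CH2:2]1` asks for.

The starting material `[CH2:2]=[C:7](N)[C:8](N)=[C:5](N)N` is an open chain of four carbons with two double bonds. C2 is a plain methylene end. C7 and C8 each carry one amino group, and C5 carries two. In the product `N[C:7]1=[C:8](N)[C:5](N)(N)[CH2:2]1` the two chain ends are joined, so C5 becomes a saturated carbon that still holds both amino groups, and C2 sits next to it as a ring methylene. At the saddle point the reacting atoms C2, C7, C8 and C5 form a ring of four atoms.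

As a bench chemist I want to know two things. How high is the climb to that saddle point? And how much does the answer move when the same structures are handed to another method?

A word on conventions before any energy: what follows is electronic energy at B3LYP-D3(BJ)/def2-SVP in the gas phase wherever nothing else is named, with each barrier counted from the minimum at the reactant end of the path. For the climb the calculation gives a barrier of 40.7 kcal/mol in electronic energy above the minimum at the reactant end of the path at B3LYP-D3(BJ)/def2-SVP in the gas phase. For the ring closure as a whole it gives a reaction energy of 15.1 kcal/mol in electronic energy between the minima at the two ends of the path at B3LYP-D3(BJ)/def2-SVP in the gas phase.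

Now the other methods, one functional after another. With the dispersion term left off, the calculation gives a barrier of 40.7 kcal/mol in electronic energy above the minimum at the reactant end of the path at B3LYP/def2-SVP//B3LYP-D3(BJ)/def2-SVP in the gas phase. Set against the starting method, going from B3LYP-D3(BJ)/def2-SVP to B3LYP/def2-SVP//B3LYP-D3(BJ)/def2-SVP, in electronic energy in the gas phase, moves the barrier, counted from the minimum at the reactant end of the path, by 0.0 kcal/mol, which counts as about the same. The reaction energy there comes out as a reaction energy of 14.6 kcal/mol in electronic energy between the minima at the two ends of the path at B3LYP/def2-SVP//B3LYP-D3(BJ)/def2-SVP in the gas phase.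

The next functional comes with the triple-zeta basis set, and the calculation gives a barrier of 42.1 kcal/mol in electronic energy above the minimum at the reactant end of the path at M06-2X/def2-TZVP//B3LYP-D3(BJ)/def2-SVP in the gas phase. Here going from B3LYP-D3(BJ)/def2-SVP to M06-2X/def2-TZVP//B3LYP-D3(BJ)/def2-SVP, in electronic energy in the gas phase, raises the barrier, counted from the minimum at the reactant end of the path, by 1.4 kcal/mol. Alongside it stands a reaction energy of 11.7 kcal/mol in electronic energy between the minima at the two ends of the path at M06-2X/def2-TZVP//B3LYP-D3(BJ)/def2-SVP in the gas phase.

The last functional uses that same basis set, and the calculation gives a barrier of 40.8 kcal/mol in electronic energy above the minimum at the reactant end of the path at ωB97M-V/def2-TZVP//B3LYP-D3(BJ)/def2-SVP in the gas phase. For the ring closure it gives a reaction energy of 10.1 kcal/mol in electronic energy between the minima at the two ends of the path at ωB97M-V/def2-TZVP//B3LYP-D3(BJ)/def2-SVP in the gas phase. As for the climb, going from B3LYP-D3(BJ)/def2-SVP to ωB97M-V/def2-TZVP//B3LYP-D3(BJ)/def2-SVP, in electronic energy in the gas phase, moves the barrier, counted from the minimum at the reactant end of the path, by 0.1 kcal/mol, which counts as about the same.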